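I begin with what the forecaster had in hand. It could see the structures, the bonds that change, the level and the medium. It could see no number of the calculation. I take the same view and read the drawing.

The step is drawn as `C/[N+:7]([CH2-:8])=[CH:3]/C.C[C:4](C)=[CH:9]C(F)(F)F>>C[N:7]1[CH2:8][C:4](C)(C)[C@@H:9](C(F)(F)F)[C@@H:3]1C`. As drawn, from left to right, this step is a 1,3-dipolar cycloaddition of an azomethine ylide to an alkene. Partner A is `[CH2-:8]/[N+:7](C)=[CH:3]\C`, which bears C3, N7 and C8, and partner B is `C[C:4](C)=[CH:9]C(F)(F)F`, which bears C4 and C9.

I go through partner A atom by atom. N7 carries the formal positive charge and a methyl group. N7 is double-bonded to C3, and C3 bears a methyl group. C8 is a methylene end with the formal negative charge. Now partner B. C4 bears two methyl groups and is double-bonded to C9. C9 bears one hydrogen and the trifluoromethyl group. Two bonds form, C3-C9 and C8-C4, and they close a five-membered ring through N7. That much is plain from the drawing.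

Now I retell the forecast, before I touch a number. The forecaster reasoned that a bond to C4 would build a quaternary centre. It reasoned that C9 would be the more open carbon. The forecaster expected a shorter C3-C9 at the transition state and a longer C8-C4 there. The forecaster reasoned that partner A had no acceptor group to stabilise it. It reasoned that partner B was only weakly activated and heavily substituted. Those two points should keep a real barrier above the complex of the partners. The forecaster inferred a central transition state from the partly formed bonds.

I leave the forecast there and open the calculation. I start at the saddle point, which has a single imaginary frequency of 250i cm-1. Along the path the bonds change in one stage. So I need only one structure to answer the questions about geometry.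

I take the bond to C9 now. The optimised structure has a C3-C9 distance of 2.54 Å at the transition state. The forecast of 2.20 Å for C3-C9 came out 0.34 Å too short.

The methylene end comes next. Here the same structure has a C8-C4 distance of 2.46 Å. The forecast of 2.45 Å for C8-C4 came out 0.01 Å too short, which counts as a hit. But the guess that C3-C9 would be shorter than C8-C4 does not hold.

I want a yardstick for those two distances. The finished ring supplies it, with a C3-C9 distance of 1.56 Å at the product end of the path and a C8-C4 distance of 1.54 Å.

Distances alone do not tell me how far the bonding has come, so I turn to bond orders. Here the bond orders are of Wiberg's kind, in the IAO basis and the charges are IAO charges, at B3LYP-D3(BJ)/def2-SVP. The two new contacts show C3-C9 with a bond order of 0.20 at the transition state and C8-C4 with a bond order of 0.26. Three bonds already present stand beside them: C3-N7 with a bond order of 1.35, C8-N7 with a bond order of 1.31 and C9-C4 with a bond order of 1.58. As for progress, C3-C9 has made 19% of its change in bond order. Likewise, C8-C4 has made 25% of its change in bond order. On average the two forming bonds stand at 22% of their change in bond order. The calculation adds a synchronicity of 0.88 at the transition state.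

That brings me to the look of the saddle point. The blind forecast that the transition state would be central does not hold: the transition state is early.

I move on to the electrons. The frontier orbitals are the place to start. The gap from the HOMO of partner B to the LUMO of partner A at B3LYP-D3(BJ)/def2-SVP, 7.6 eV, is larger than the gap from the HOMO of partner A to the LUMO of partner B at B3LYP-D3(BJ)/def2-SVP, 3.5 eV. At the saddle point the charge count reads as a pair: partner A has given up 0.20 e of charge at the transition state, and partner B has taken up 0.20 e of charge at the transition state.

The energies are all that remain, and I take them one at a time. What follows is free energy (harmonic, 1 atm) at ωB97M-V/def2-TZVP on geometries from B3LYP-D3(BJ)/def2-SVP in the gas phase, with each barrier counted from the complex of the two partners, wherever nothing else is named.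

The price of bending each partner into its saddle-point shape is the opening item. The electronic distortion energy of partner A at B3LYP-D3(BJ)/def2-SVP in the gas phase, 7.1 kcal/mol, and that of partner B, 7.5 kcal/mol, are about the same.

Opposite those two items stands an electronic interaction energy of -19.5 kcal/mol between the two distorted partners at the transition state at B3LYP-D3(BJ)/def2-SVP in the gas phase.

The whole step, from one end to the other, comes with a -56.2 kcal/mol reaction energy between the minima at the two ends of the path, in free energy (harmonic, 1 atm) at ωB97M-V/def2-TZVP//B3LYP-D3(BJ)/def2-SVP in the gas phase.

One number is left, the climb itself, and the calculation gives a barrier of 10.6 kcal/mol above the complex of the two partners, in free energy (harmonic, 1 atm) at ωB97M-V/def2-TZVP//B3LYP-D3(BJ)/def2-SVP in the gas phase. The blind forecast of 21.0 kcal/mol for the barrier in free energy (harmonic, 1 atm) above the complex of the two partners at ωB97M-V/def2-TZVP//B3LYP-D3(BJ)/def2-SVP in the gas phase came out 10.4 kcal/mol too high.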